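Start with the drawing, and look at what sits on the reacting atoms: `C[C@H:9]1[CH:2]=[C:3](C(=O)C(F)(F)F)[CH2:5][C:8](=O)[O:4]1>>C/[CH:9]=[CH:2]/[C:3](C(=O)C(F)(F)F)=[CH2:5].O=[C:8]=[O:4]`. C9 carries a methyl group and is bonded to the ring oxygen O4 and to C2. C3 carries the trifluoroacetyl group and is joined to C2 by the ring double bond. C8 is the carbonyl carbon of the ring, and C5 is a methylene group between C3 and C8. The ring of the reactant has six members. As drawn, from left to right, this step is a retro-hetero-Diels-Alder loss of carbon dioxide from a 3,6-dihydro-2-pyranone to a diene.

Which bonds have to go? You can read that off the two sides: C5-C8 breaks, and C9-O4 breaks. The rest of the drawing follows from there. C3-C2 drops to a single bond, C5-C3 rises to a double bond, C2-C9 rises to a double bond, and C8-O4 rises to a double bond.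

What would you guess from this alone? From the structures one would expect the whole change to pass through a single saddle. The forecaster reasoned that a stretching C9-O4 would put positive or radical character on C9. The methyl group and delocalization toward C2 and C3 should stabilize that character. The forecaster reasoned that the trifluoroacetyl group on C3 would make a start at C5-C8 less attractive, since it would pair a carbanion at C5 with an acyl cation on C8, but was mistaken about the group, whose inductive pull would, if anything, stabilize that carbanion. So, on the forecaster's reasoning, C9-O4 should lead and C5-C8 should follow. The forecaster expected a late transition state, since the ring would have to be substantially opened before carbon dioxide could depart. The forecaster also guessed a value for the barrier.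

Now walk the path with me. Unless something else is named, an energy here is an electronic energy at B3LYP-D3(BJ)/def2-SVP in the gas phase, and a barrier is counted from the minimum at the reactant end of the path. Bond orders are Wiberg bond orders in the IAO basis.

Keep your eye on C5-C8 and C9-O4: 24% into the stretch of the path in which the bonds change, the electronic energy at B3LYP-D3(BJ)/def2-SVP in the gas phase stands at 28.3 kcal/mol above the minimum at the reactant end of the path; C5-C8 is 1.55 Å long (bond order 0.90), C9-O4 is 1.88 Å long (0.67).

Where does the transition state lie? The transition state lies at 55% of the stretch of the path in which the bonds change. The blind forecast that the transition state would be late does not hold: the two breaking bonds have made 55% of their change in bond order at the transition state, on average: by that measure (under 40% early, over 60% late) it is central; where it lies on the way, in per cent of the stretch, is another measure.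

How high is that saddle? The calculation gives a 47.1 kcal/mol barrier in electronic energy above the minimum at the reactant end of the path at ωB97M-V/def2-TZVP//B3LYP-D3(BJ)/def2-SVP in the gas phase. For the path itself you have a 40.3 kcal/mol barrier in electronic energy above the minimum at the reactant end of the path at B3LYP-D3(BJ)/def2-SVP in the gas phase. The blind forecast of 36.0 kcal/mol for the barrier in electronic energy above the minimum at the reactant end of the path at B3LYP-D3(BJ)/def2-SVP in the gas phase was 4.3 kcal/mol too low.

Do the two bonds change together or one after the other? C9-O4 reaches half of its change at 42% of the stretch of the path in which the bonds change, and C5-C8 reaches half of its change at 62% of that stretch. The blind forecast that C9-O4 would change before C5-C8 along the path holds: along the path C9-O4 changes before C5-C8. As for the shape of the path, the forecast that the path would run in one stage holds: the path runs in one stage.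

Look again at C5-C8 and C9-O4: 96% into the stretch of the path in which the bonds change, the electronic energy at B3LYP-D3(BJ)/def2-SVP in the gas phase stands at 22.8 kcal/mol above the minimum at the reactant end of the path; C5-C8 is 2.32 Å long (bond order 0.09), C9-O4 is 2.43 Å long (0.03). At 96% of that stretch the path is not yet at its end: the energy there lies 20.1 kcal/mol above the minimum at the product end of the path. The step as a whole has a 2.7 kcal/mol reaction energy in electronic energy between the minima at the two ends of the path at B3LYP-D3(BJ)/def2-SVP in the gas phase.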